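Which bonds have to be made and broken in `[N-:9]=[N+:1]=[O:2].Clc1cccc(C[C:5]#[CH:7])c1>>Clc1cccc(C[c:5]2[n:9][n:1][o:2][cH:7]2)c1`?

The step drawn here, read from left to right, is a 1,3-dipolar cycloaddition of nitrous oxide to an alkyne.

Two bonds have to form, O2-C7 and N9-C5, and no pair of bonded atoms comes apart. Each new bond joins one end of the nitrogen-nitrogen-oxygen chain to one carbon of the alkyne.

What are the two molecules? One is nitrous oxide, `[N-:9]=[N+:1]=[O:2]`, a chain of three atoms with N1 in the middle. N1-N9 and O2-N1 are both drawn as double bonds, N9 carries a formal negative charge and N1 a formal positive charge. The other is a terminal alkyne, `[CH:7]#[C:5]Cc1cccc(Cl)c1`, with its triple bond between C5 and C7.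

What sits at the reacting atoms? C7 carries one hydrogen. C5 carries a methylene group, and this leads to a benzene ring with a chlorine meta to the methylene. O2 and N9 carry nothing beyond their bonds within the chain.

What is new in the product? A ring of five atoms now stands, made of two carbons, two nitrogens and one oxygen, and it bears the hydrogen on C7 and the methylene group on C5. The formal charges of N1 and N9 are gone.

Both barriers start from the separated molecules; B3LYP-D3(BJ)/def2-SVP is the level of geometries, harmonic frequencies and energies alike; the gases are ideal, 1 atm each, 298.15 K; in this class two molecules meet at the saddle point.

A Gibbs free energy of activation adds to the electronic barrier the changes in zero-point energy, thermal enthalpy and, times minus the temperature, entropy.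

In free energy the barrier of this step reads 33.4 kcal/mol, in electronic energy 23.6 kcal/mol: they differ by the correction, +9.8 kcal/mol.

Two molecules become one unit at the saddle point, so free motion turns into vibration: the entropy term alone comes to +9.8 kcal/mol.

119 of this class's steps give a median correction of +11.0 kcal/mol; their middle four fifths span +10.5 kcal/mol to +12.3 kcal/mol; the step told here lies under that range.

Add 11.0 kcal/mol to a further step's electronic barrier to estimate its barrier in free energy; of the class's counted steps at least four in five lay within the margin, 1.3 kcal/mol.

Tried on this step: 23.6 kcal/mol and 11.0 kcal/mol add up to 34.6 kcal/mol; the calculation gives 33.4 kcal/mol: 1.2 kcal/mol off, inside the margin; the margin is the greater distance from the median to an end of the range, so a step past the end nearer the median may still fall inside it.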